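Question: what happens to the bonds in the step `C[CH:5]([O:4]C[C:2]#[CH:8])[CH3:9]>>C[CH:5]=[CH2:9].C1[C:2](=[CH2:8])[O:4]1`, how high is its barrier, and where along the path does the transition state lie?

Answer. The bonds change in a ring of six atoms: C8, C2, O4, C5, C9 and H9. In `C[CH:5]([O:4]C[C:2]#[CH:8])[CH3:9]`, O4 joins C5 to a methylene carbon, that methylene carbon carries C2, and C2 is tied to C8 by a triple bond. C5 bears two methyl groups, and one of them is C9, which holds H9. Going round the ring, H9 is the atom that links C9 to C8 in this step, and O4 is the atom that has to reach C2.

Setting the two sides of the reaction against each other gives the list of changes. Two bonds form: C8-H9 and O4-C2. Two bonds break: C9-H9 and C5-O4. C5-C9 rises to a double bond in `C=CC`. C2-C8 is drawn triple on the left and double on the right, in `C=C1CO1`. That second product holds a ring of three atoms, closed by the new carbon-oxygen bond, with a methylene end outside the ring.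

Three things stay open. How high does the path climb? Where on the stretch in which the bonds change does the transition state stand? Do the bonds of the ring change together or one after the other?

To answer these, the energies and bond orders need a definition. Unless something else is named, an energy here is an electronic energy at B3LYP-D3(BJ)/def2-SVP in the gas phase, and a barrier is counted from the minimum at the reactant end of the path. The bond orders are of Wiberg's kind, in the IAO basis and the charges are IAO charges.

The bonds to follow are the four that form and break, and their lengths and bond orders tell where the atoms stand at each point. The account begins on the reactant side of the stretch. In the calculation, at 2% of the stretch of the path in which the bonds change the electronic energy at B3LYP-D3(BJ)/def2-SVP in the gas phase is 43.2 kcal/mol above the minimum at the reactant end of the path, with C8-H9 at 2.02 Å (bond order 0.03), O4-C2 at 2.36 Å (0.04), C9-H9 at 1.09 Å (0.92), C5-O4 at 1.75 Å (0.80).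

What to look at next is H9, which has to pass from C9 to C8, and O4, which has to pass from C5 to C2. Where is the top of the climb? The transition state lies at 49% of the stretch of the path in which the bonds change, and judged by how far the bond changes have come, the transition state is central. How high is that top? The climb comes out as a 79.3 kcal/mol barrier in electronic energy above the minimum at the reactant end of the path at B3LYP-D3(BJ)/def2-SVP in the gas phase. Beside it stands an 87.5 kcal/mol barrier in electronic energy above the minimum at the reactant end of the path at ωB97M-V/def2-TZVP//B3LYP-D3(BJ)/def2-SVP in the gas phase.

Which of the two bonds at O4 has moved on further at that saddle point? At the transition state, O4-C2 is less advanced than C5-O4. At the hydrogen, at the transition state, C9-H9 is further along than O4-C2.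

The four distances can now be read once more around the ring. Next on the path, at 51% of the stretch of the path in which the bonds change the electronic energy at B3LYP-D3(BJ)/def2-SVP in the gas phase is 79.2 kcal/mol above the minimum at the reactant end of the path, with C8-H9 at 1.32 Å (bond order 0.47), O4-C2 at 2.17 Å (0.33), C9-H9 at 1.42 Å (0.38), C5-O4 at 2.31 Å (0.25). The point at 51% of that stretch is not the path's end: its energy stands 62.5 kcal/mol above the minimum at the product end of the path. The step has a reaction energy in electronic energy between the minima at the two ends of the path at B3LYP-D3(BJ)/def2-SVP in the gas phase that comes to 16.7 kcal/mol.

Do the bonds change together or one after the other? Along the path the bonds change in one stage. Along the path O4-C2 lags behind C5-O4. The two bonds at O4 can also be placed on the stretch itself. C5-O4 is half changed at 40% of the stretch of the path in which the bonds change, and O4-C2 is half changed at 63% of that stretch.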